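On seeing `Clc1cc(Cl)c[n:7]c1.C[C:5](=[O:2])[O:6][OH:8]>>Clc1cc(Cl)c[n+:7]([O-:8])c1.C[C:5]([OH:2])=[O:6]`, the forecaster thought that O8 would pass to N7 in one concerted transfer. As drawn, from left to right, this step is an oxidation of a pyridine at nitrogen to its N-oxide by a peracid. Partner A is `Clc1c[n:7]cc(Cl)c1`, which bears N7, and partner B is `C[C:5](=[O:2])[O:6][OH:8]`, which bears O2, C5, O6, O8 and H8.

What can be read off the drawing? N7 stands in a six-membered ring that carries two chlorine atoms. In partner B, C5 bears a methyl group, a double bond to O2 and a single bond to O6, and O6 is joined to O8, which holds H8. Across the step, N7-O8 forms and H8-O2 forms, while O8-H8 breaks and O8-O6 breaks. C5-O2 drops to a single bond and O6-C5 rises to a double bond.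

What should that mean for the barrier? The forecaster reasoned that N7 would act as the nucleophile and that its electron density would control the barrier. The forecaster argued that the two chlorine atoms would make N7 a poorer donor. It reasoned that the acetyl group would make O8 electrophilic. The forecaster argued that the shift of H8 onto O2 would avoid charge separation and would keep the barrier down. The forecaster expected a barrier somewhat above that of an unsubstituted pyridine.

And the geometry? The forecaster judged that the attack on O8 would be advanced but incomplete at the saddle point. H8 was expected to stay mostly on O8 and H8-O2 should remain a long contact. The forecaster concluded that the transition state as a whole would be central.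

Each of these claims needs a number. The level is M06-2X/def2-TZVP//B3LYP-D3(BJ)/def2-SVP in the gas phase, the energies are given in electronic energy and a barrier is counted from the separated molecules, unless something else is named. How do the two ends of the step compare? Computed for the step as a whole is a reaction energy of -20.8 kcal/mol between the separate, relaxed molecules of the two sides, in electronic energy at M06-2X/def2-TZVP//B3LYP-D3(BJ)/def2-SVP in the gas phase. Where does the energy at the saddle point go, partner by partner? The 1.2 kcal/mol of electronic energy to distort partner A, the 35.3 kcal/mol of electronic energy to distort partner B and the electronic interaction energy of -20.4 kcal/mol between them add up to the barrier of 16.1 kcal/mol in electronic energy above the separated molecules at B3LYP-D3(BJ)/def2-SVP in the gas phase. How high is the climb itself? The calculation puts it at a 29.9 kcal/mol barrier above the separated molecules, in electronic energy at M06-2X/def2-TZVP//B3LYP-D3(BJ)/def2-SVP in the gas phase. The blind forecast of 22.0 kcal/mol for the barrier in electronic energy above the separated molecules at M06-2X/def2-TZVP//B3LYP-D3(BJ)/def2-SVP in the gas phase lies 7.9 kcal/mol under the calculated value.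

Now the distances, beginning with the bond to the ring nitrogen. Two values frame the answer: an N7-O8 distance of 1.28 Å at the product end of the path and an N7-O8 distance of 1.78 Å at the transition state. The forecast of 1.98 Å for N7-O8 is 0.20 Å longer than the calculated value. The same question for the proton's new partner brings an H8-O2 distance of 1.00 Å at the product end of the path and an H8-O2 distance of 1.54 Å at the transition state. The forecast of 1.60 Å for H8-O2 is 0.06 Å longer than the calculated value and counts as a hit.

What of the two bonds that break? The optimised structures have an O8-H8 distance of 1.00 Å at the reactant end of the path and an O8-H8 distance of 1.03 Å at the transition state. For the oxygen-oxygen link they have an O8-O6 distance of 1.43 Å at the reactant end of the path and an O8-O6 distance of 1.92 Å at the transition state.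

Which way does charge move? Charges are IAO charges and bond orders are Wiberg bond orders in the IAO basis, at B3LYP-D3(BJ)/def2-SVP. Partner A has given up 0.44 e of charge at the transition state, and partner B has taken up 0.44 e of charge at the transition state. On the ring nitrogen the calculation has a charge of -0.22 e on N7 at the reactant end of the path and a charge of 0.00 e on N7 at the transition state. On the oxygen that leaves, it has a charge of -0.18 e on O6 at the reactant end of the path and a charge of -0.40 e on O6 at the transition state.

How far has each bond come at the saddle point? N7-O8 has covered 39% of the way to its product bond order, and H8-O2 has covered 28% of the way to its product bond order. O8-H8 has covered 9% of the way to its product bond order, and O8-O6 has covered 56% of the way to its product bond order. The four forming and breaking bonds have made 33% of their change in bond order on average. The blind forecast that the transition state would be central does not hold: this is an early transition state.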